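Which bonds change in the step `C[SiH:5](C)[CH2:6]/[CH:1]=[CH:3]/C1OCCO1>>C[SiH:5](C)[C@H:3](C1OCCO1)[CH:1]=[CH2:6]`, and how high is its barrier?

The reactant `C[SiH:5](C)[CH2:6]/[CH:1]=[CH:3]/C1OCCO1` has a silicon group at one end of a three-carbon chain and a ring at the other. Si5 bears two methyl groups and one hydrogen, and its fourth bond goes to C6, a methylene carbon. C6 is joined to C1, and C1 carries one hydrogen and a double bond to C3, drawn trans. C3 carries one hydrogen and the ring substituent: a saturated five-membered ring of three carbon and two oxygen atoms, attached through the carbon that stands between the two oxygens. As drawn, from left to right, this step is a 1,3-silyl shift of an allylsilane.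

The answer to the first part comes from laying the two structures side by side. Si5-C6 breaks, and the new bond Si5-C3 forms. C6-C1 rises to a double bond, and C1-C3 drops to a single bond. The chain of C6, C1 and C3 stays connected throughout. The two methyl groups, the hydrogen on silicon and the five-membered ring appear unchanged on both sides. The product `[CH2:6]=[CH:1][C@@H:3](C1OCCO1)[SiH:5](C)C` has a new terminal alkene, with C6 as its methylene end and C1 bearing one hydrogen. C3 is now a saturated carbon bearing silicon, hydrogen, C1 and the ring, four different substituents, and it is drawn as a stereocentre. Si5 keeps its four bonds, with C3 in the place of C6.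

Electronic energies in the gas phase, barriers from the reactant at its lowest located minimum; both levels on geometries from B3LYP-D3(BJ)/def2-SVP. 47.4 kcal/mol at M06-2X/def2-TZVP, 48.3 kcal/mol at ωB97M-V/def2-TZVP: this step's barrier moves by +0.9 kcal/mol between the two. Among the 34 steps of its class computed alike the median move is +1.5 kcal/mol; between +1.1 kcal/mol and +1.9 kcal/mol lie eight of ten: this step lies under the lower end of that span. In eight of ten or more of these steps the class's median, added to the barrier at M06-2X/def2-TZVP, gave the barrier at ωB97M-V/def2-TZVP to within 0.4 kcal/mol: on a next step of the class computed alike allow for that much. This step's own sum, 48.9 kcal/mol, misses its barrier at ωB97M-V/def2-TZVP by 0.6 kcal/mol: more than the allowance.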